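`C[S@:1](=O)[O:9][CH2:5][C:6]#[C:4]c1ccc(Br)cc1`

A ring of five atoms, S1, O9, C5, C6 and C4, carries the bond changes of the step `C[S@:1](=O)[O:9][CH2:5][C:6]#[C:4]c1ccc(Br)cc1>>C[S@:1](=O)(=[O:9])[C:4](c1ccc(Br)cc1)=[C:6]=[CH2:5]`. The step drawn here, read from left to right, is a [2,3] rearrangement of a propargyl sulfinate to an allenyl sulfone.

In the reactant, S1 bears a methyl group and a terminal oxygen and is joined through O9 to the methylene carbon C5. C5 stands on the alkyne C6 and C4, and C4 carries the bromophenyl ring. In the product, S1 is bonded to C4, which keeps its aryl ring, and C4, C6 and C5 make up the allene, with C5 as its methylene end. Reading the two sides against each other, the new bond C4-S1 forms and C5-O9 breaks. C6-C5 rises to a double bond, and O9-S1 rises to a double bond as well. C4-C6 is drawn triple on the left and double on the right. The carbon chain thus leaves O9 and ends up on S1 through C4, while O9 stays on S1.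

How high is the saddle point between these two structures? From which point is its height counted, and with which level and medium? Does one number answer, or several?

Energies are given in electronic energy at ωB97M-V/def2-TZVP//B3LYP-D3(BJ)/def2-SVP in the gas phase, unless something else is named, and a barrier is counted from the reactant at its lowest located minimum. On this convention the step has a 28.3 kcal/mol barrier above the reactant at its lowest located minimum, in electronic energy at ωB97M-V/def2-TZVP//B3LYP-D3(BJ)/def2-SVP in the gas phase. The path itself begins at a minimum at its reactant end, a starting point of its own, and from there the count comes to a 28.1 kcal/mol barrier above the minimum at the reactant end of the path, in electronic energy at ωB97M-V/def2-TZVP//B3LYP-D3(BJ)/def2-SVP in the gas phase.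

The next variable is the level of theory, with the geometries held. One set of structures, the saddle point and the minima on both sides as optimised at B3LYP-D3(BJ)/def2-SVP, gives a barrier in electronic energy above the reactant at its lowest located minimum in the gas phase of 33.8 kcal/mol at B3LYP-D3(BJ)/def2-SVP, 28.1 kcal/mol at B3LYP-D3(BJ)/def2-TZVP, 32.0 kcal/mol at M06-2X/def2-TZVP and 28.3 kcal/mol at ωB97M-V/def2-TZVP. Set against the level of the geometries, in electronic energy in the gas phase, the change from B3LYP-D3(BJ)/def2-SVP to B3LYP-D3(BJ)/def2-TZVP//B3LYP-D3(BJ)/def2-SVP lowers the barrier, counted from the reactant at its lowest located minimum, by 5.7 kcal/mol. Likewise, in electronic energy in the gas phase, the change from B3LYP-D3(BJ)/def2-SVP to M06-2X/def2-TZVP//B3LYP-D3(BJ)/def2-SVP lowers the barrier, counted from the reactant at its lowest located minimum, by 1.8 kcal/mol.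

The last variable is a continuum around the molecule, with two models for each of two solvents. The barrier, counted from the reactant at its lowest located minimum, falls by 2.8 kcal/mol on the way from the gas phase into a conductor-like polarizable continuum model of acetonitrile, at B3LYP-D3(BJ)/def2-SVP, in electronic energy. With the second model of that solvent, the barrier, counted from the reactant at its lowest located minimum, falls by 3.2 kcal/mol on the way from the gas phase into the SMD (solvation model based on density) continuum model of acetonitrile, at B3LYP-D3(BJ)/def2-SVP, in electronic energy. The barrier, counted from the reactant at its lowest located minimum, falls by 1.5 kcal/mol on the way from the gas phase into a conductor-like polarizable continuum model of toluene, at B3LYP-D3(BJ)/def2-SVP, in electronic energy. With the second model of that solvent, the barrier, counted from the reactant at its lowest located minimum, moves by 0.9 kcal/mol, which counts as about the same, on the way from the gas phase into the SMD (solvation model based on density) continuum model of toluene, at B3LYP-D3(BJ)/def2-SVP, in electronic energy.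

There remains the question of where the step leads. The step has a reaction energy of 0.9 kcal/mol between the minima at the two ends of the path, in electronic energy at B3LYP-D3(BJ)/def2-SVP in the gas phase. The step has a reaction energy of -11.1 kcal/mol between the minima at the two ends of the path, in electronic energy at ωB97M-V/def2-TZVP//B3LYP-D3(BJ)/def2-SVP in the gas phase.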